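Sulfur with a ketone chain on it, oxygen with a terminal alkyne chain on it: these groups sit at the reacting atoms of `CC(=O)C[S:2][O:6][CH2:1][C:5]#[CH:8]>>CC(=O)C[S@:2]([CH:8]=[C:5]=[CH2:1])=[O:6]`. As drawn, from left to right, this step is a [2,3]-sigmatropic rearrangement of a propargylic sulfenate to an allenyl sulfoxide.

What does the reactant hold at those atoms? In `[CH:8]#[C:5][CH2:1][O:6][S:2]CC(C)=O`, S2 carries two groups: O6 and a methylene group attached to a ketone carbonyl with its methyl group. O6 is joined in turn to C1, a methylene carbon with two hydrogens. C1 stands on C5, and C5 is triple-bonded to C8, the alkyne end, which bears one hydrogen. The ketone group and its methylene link keep all their bonds as drawn.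

Which bonds change between these atoms? A new bond, C8-S2, forms and joins the alkyne end to sulfur. The C1-O6 bond breaks, so the oxygen parts from the methylene carbon and stays on sulfur. C5-C1 rises to a double bond, and O6-S2 rises to a double bond. C8-C5 goes from a triple bond to a double bond.

What do the reacting atoms make at the saddle point? There S2, O6, C1, C5 and C8 form a ring of five atoms.

What is new in `[CH2:1]=[C:5]=[CH:8][S@:2](=[O:6])CC(C)=O`? Sulfur is now a sulfoxide centre, drawn with a defined configuration, and it bears its oxygen, the ketone chain and C8. The atoms C8, C5 and C1 now make up an allene: C8 bears sulfur and one hydrogen, C5 bears no hydrogen, and C1 is a terminal methylene.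

Geometries from B3LYP-D3(BJ)/def2-SVP; on them electronic energies in the gas phase, barriers from the reactant at its lowest located minimum. This step's barrier is 23.7 kcal/mol at B3LYP/def2-SVP and 22.6 kcal/mol at B3LYP-D3(BJ)/def2-SVP: it moves by -1.1 kcal/mol. In its class, 66 steps computed alike, the same change comes to -2.3 kcal/mol in the median and to between -4.0 kcal/mol and -1.1 kcal/mol in eight of ten: this step lies at the upper edge of that span. For a next step of this class computed alike: add the class's median to the barrier at B3LYP/def2-SVP and allow for 1.7 kcal/mol: in eight of ten or more of these steps the sum lay that near the barrier at B3LYP-D3(BJ)/def2-SVP. This step's own sum, 21.4 kcal/mol, misses its barrier at B3LYP-D3(BJ)/def2-SVP by 1.2 kcal/mol: within the allowance; with nothing added the two barriers lie 1.1 kcal/mol apart; this step is itself among the 66 steps counted.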